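The alkene `O=C(Oc1ccccc1)[CH:8]=[CH2:10]` carries the ester group on C8, and the phenyl ring stands on the far oxygen of that ester. Its neighbour C10 is a methylene end with no group on it. In the second molecule, `C[C:7](=[O:2])[O:1][OH:3]`, O3 holds H3 and is bonded to O1, while C7 holds O1, the carbonyl oxygen O2 and a methyl group.

The step as drawn is `O=C(Oc1ccccc1)[CH:8]=[CH2:10].C[C:7](=[O:2])[O:1][OH:3]>>O=C(Oc1ccccc1)[C@@H:8]1[CH2:10][O:3]1.C[C:7]([OH:2])=[O:1]`.

The step drawn here, read from left to right, is an epoxidation of an alkene by a peracid (the Prilezhaev reaction).

Which bonds change? C10-O3 and C8-O3 form, and a three-membered ring closes on the left-hand product. O3-O1 breaks. O3-H3 breaks and H3-O2 forms, which moves the hydrogen onto the carbonyl oxygen. C10-C8 drops to a single bond, C7-O2 drops to a single bond, and O1-C7 rises to a double bond.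

Where was the path located? The saddle point and the minima on both sides were optimised at B3LYP-D3(BJ)/def2-SVP in the gas phase, and at the saddle point the ester carbonyl group is s-trans to the reacting C10-C8 double bond. Every other level here is a single point on those geometries.

How high is this barrier, and how far apart do the numbers lie from level to level? Unless something else is named, an energy here is an electronic energy at B3LYP-D3(BJ)/def2-SVP in the gas phase and a barrier is counted from the separated molecules. The calculation starts from a 13.8 kcal/mol barrier at B3LYP-D3(BJ)/def2-SVP in the gas phase, in electronic energy, above the separated molecules. The first single point yields a 12.4 kcal/mol barrier at B3LYP-D3(BJ)/6-31G(d)//B3LYP-D3(BJ)/def2-SVP in the gas phase, in electronic energy, above the separated molecules. Turning to the next name, the computed result is a 28.6 kcal/mol barrier at M06-2X/6-311+G(d,p)//B3LYP-D3(BJ)/def2-SVP in the gas phase, in electronic energy, above the separated molecules. Its partner with the other basis set gives a 31.1 kcal/mol barrier at M06-2X/def2-TZVP//B3LYP-D3(BJ)/def2-SVP in the gas phase, in electronic energy, above the separated molecules. The last pair opens with a 24.1 kcal/mol barrier at ωB97X-D/6-311+G(d,p)//B3LYP-D3(BJ)/def2-SVP in the gas phase, in electronic energy, above the separated molecules. It closes with a 27.0 kcal/mol barrier at ωB97X-D/def2-TZVP//B3LYP-D3(BJ)/def2-SVP in the gas phase, in electronic energy, above the separated molecules.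

What about the whole step, from the molecules on the left to those on the right? The calculation arrives at a -43.6 kcal/mol reaction energy at B3LYP-D3(BJ)/def2-SVP in the gas phase, in electronic energy, between the separate, relaxed molecules of the two sides. Beside it stands a -42.0 kcal/mol reaction energy at B3LYP-D3(BJ)/6-31G(d)//B3LYP-D3(BJ)/def2-SVP in the gas phase, in electronic energy, between the separate, relaxed molecules of the two sides. The next entry is a -51.2 kcal/mol reaction energy at M06-2X/6-311+G(d,p)//B3LYP-D3(BJ)/def2-SVP in the gas phase, in electronic energy, between the separate, relaxed molecules of the two sides. After that comes a -49.6 kcal/mol reaction energy at M06-2X/def2-TZVP//B3LYP-D3(BJ)/def2-SVP in the gas phase, in electronic energy, between the separate, relaxed molecules of the two sides. The remaining two are a -48.3 kcal/mol reaction energy at ωB97X-D/6-311+G(d,p)//B3LYP-D3(BJ)/def2-SVP in the gas phase, in electronic energy, between the separate, relaxed molecules of the two sides and a -47.0 kcal/mol reaction energy at ωB97X-D/def2-TZVP//B3LYP-D3(BJ)/def2-SVP in the gas phase, in electronic energy, between the separate, relaxed molecules of the two sides.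

How far does each single-point barrier lie from the barrier of the geometry's own level? Taking the names in the same order, with B3LYP-D3(BJ)/def2-SVP as the reference, B3LYP-D3(BJ)/6-31G(d)//B3LYP-D3(BJ)/def2-SVP gives a barrier, counted from the separated molecules, that is 1.4 kcal/mol lower, in electronic energy in the gas phase. For the next pair, with B3LYP-D3(BJ)/def2-SVP as the reference, M06-2X/6-311+G(d,p)//B3LYP-D3(BJ)/def2-SVP gives a barrier, counted from the separated molecules, that is 14.8 kcal/mol higher, in electronic energy in the gas phase. For its partner, with B3LYP-D3(BJ)/def2-SVP as the reference, M06-2X/def2-TZVP//B3LYP-D3(BJ)/def2-SVP gives a barrier, counted from the separated molecules, that is 17.3 kcal/mol higher, in electronic energy in the gas phase. For the last pair, with B3LYP-D3(BJ)/def2-SVP as the reference, ωB97X-D/6-311+G(d,p)//B3LYP-D3(BJ)/def2-SVP gives a barrier, counted from the separated molecules, that is 10.3 kcal/mol higher, in electronic energy in the gas phase. And for the final name, with B3LYP-D3(BJ)/def2-SVP as the reference, ωB97X-D/def2-TZVP//B3LYP-D3(BJ)/def2-SVP gives a barrier, counted from the separated molecules, that is 13.2 kcal/mol higher, in electronic energy in the gas phase.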